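The question is how high the barrier of the step `N12C([C@H](CN2CC(=C1[C@]([NH2+:10]CCC)(OCC(F)(F)F)[O-:8])SC)NC(=O)/C(c1nc(N)sc1)=N\OC)=O.[c:4]1(=[O:2])cccc[nH:1]1>>CCC[NH:10][C@](OCC(F)(F)F)(C1=C(CN2C[C@H](NC(=O)/C(c3csc(N)n3)=N\OC)C(=O)N12)SC)[OH:8].[OH:2][c:4]1[n:1]cccc1` stands and where H10 and H1 sit at its transition state.

The forecaster pictured the pyridone as a shuttle between the ammonium site at N10 and the alkoxide site at O8. It expected N1 to give H1 to O8, and it expected O2 to take H10 from N10. The forecaster reasoned that separated charges would be poorly stabilised here and that the substrate should therefore be a high-lying, shallow minimum. It expected the neutralising of the charges to release a great deal of energy. The trifluoroethoxy group might temper the alkoxide a little, but the forecaster judged that O8 should remain a very strong base. From these points the forecaster inferred its value for the barrier. The forecaster argued that the alkoxide should be the driving partner. It expected H1 to sit somewhat past its normal bond length at the transition state, with N1-H1 stretched towards O8. It thought O2 a weak base beside the amine nitrogen. It expected O2 to gain basicity only once N1 started to lose H1, so H10 should stay closer to N10 and H10-O2 should remain a contact short of a formed bond.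

In kind, the step is a proton relay by way of 2-pyridone that turns a zwitterionic tetrahedral adduct into the neutral form.

As drawn, two bonds form, O8-H1 and H10-O2, and two break, N10-H10 and N1-H1. In the substrate N10 carries a formal positive charge and O8 a formal negative one, both bound to one carbon that also bears the trifluoroethoxy group. In the products O8 carries the former H1 and O2 carries the former H10, while N1 is a bare ring nitrogen and N10 a neutral amine nitrogen.

The neural network potential OrbMol v2 supplied the coordinates and energies. Gas-phase electronic energy is meant, measured from the minimum on the reactant side, if nothing else is said; in that minimum the molecules lie together as one complex.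

The overall balance is a reaction energy of -1.9 kcal/mol from start to end of the path, the products lying together as one complex. At this level, and from complex to complex, the step releases less energy than the forecaster expected. The climb to the saddle point comes out as a 5.9 kcal/mol barrier. The blind guess of 3.0 kcal/mol for the barrier turned out 2.9 kcal/mol too low. The barrier is that of one initial conformer.

Now the geometry of the saddle point, bond by bond. Bond orders are Wiberg values, by GFN2-xTB. For the proton H1, the calculation yields an N1-H1 distance of 1.04 Å at the reactant end of the path and N1-H1 at 1.20 Å at the saddle. The forecast of 1.20 Å for N1-H1 came out right to the printed digit. The receiving side of H1 shows an O8-H1 length of 1.28 Å at the saddle point and O8-H1 at 0.99 Å at the end of the path. For this proton the bonding comes to an N1-H1 bond order of 0.54 at the saddle point and an O8-H1 bond order of 0.34.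

Turning to H10, the optimised structures have N10-H10 of length 1.05 Å in the path's first minimum and N10-H10 at 1.30 Å at the transition state. N10-H10 in the transition state, 1.30 Å, is longer than N1-H1, 1.20 Å. The bonding around this proton comes to an N10-H10 bond order of 0.41 in the transition state and an H10-O2 bond order of 0.46. On the ring side O2 is bound to C4, with an O2-C4 bond order of 1.31. On the oxygen side of H10 come H10-O2 at 1.00 Å at the product end of the path and H10-O2 at 1.20 Å at the transition state. The forecast of 1.45 Å for H10-O2 was 0.25 Å too long. The potential was fitted to ωB97M-V/def2-TZVPD. To agree with DFT on steps of this kind, the energy of the saddle point was lowered by three tenths of a kcal/mol.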